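At the reactant end of the path stand the alcohol `CCO` and the imine `C/C=N/c1ccc(F)cc1`, each with its bonds as drawn. With labels on the reacting atoms, the reaction is `C[CH2:8][OH:4].C/[CH:9]=[N:5]/c1ccc(F)cc1>>C[CH:8]=[O:4].C[CH2:9][NH:5]c1ccc(F)cc1`. The step drawn here, read from left to right, is an uncatalysed transfer of two hydrogens from an alcohol to an imine.

In the alcohol, C8 carries a methyl group, the hydrogen H8 and the oxygen O4, and O4 carries the hydrogen H4. In the imine, C9 carries a methyl group and is double-bonded to N5, and N5 carries a six-membered benzene ring with a fluorine on the carbon opposite N5. Two bonds form, H8-C9 and H4-N5, and two break, H8-C8 and O4-H4. H8 passes from carbon to carbon, and H4 passes from oxygen to nitrogen. C8-O4 rises to a double bond and C9-N5 drops to a single bond. The methyl groups, the ring and the fluorine keep their bonds as drawn.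

Two conventions come in now. Here the level is B3LYP-D3(BJ)/def2-SVP in the gas phase, energies are told in electronic energy and a barrier is measured from the complex of the two partners, save where something else is named. By bond order is meant the Wiberg bond order in the IAO basis.

Where does the transition state lie on the way from the reactant end to the product end? The transition state comes at 51% of the stretch of the path in which the bonds change. The atoms to look at there are the two moving hydrogens, H8 and H4, each with the heavy atom it leaves and the heavy atom it joins. At 51% of the stretch of the path in which the bonds change, the electronic energy at B3LYP-D3(BJ)/def2-SVP in the gas phase is 30.1 kcal/mol above the complex of the two partners, with H8-C9 at 1.52 Å (bond order 0.33), H4-N5 at 1.15 Å (0.59), H8-C8 at 1.27 Å (0.59), O4-H4 at 1.35 Å (0.30).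

How high is the barrier of this step? The calculation gives a 30.1 kcal/mol barrier at B3LYP-D3(BJ)/def2-SVP in the gas phase, in electronic energy, above the complex of the two partners. Beside it stands a 35.9 kcal/mol barrier at ωB97M-V/def2-TZVP//B3LYP-D3(BJ)/def2-SVP in the gas phase, in electronic energy, above the complex of the two partners.

How far have the bond changes come at the transition state? Judged by how far the bond changes have come at the transition state, 50% on average (under 40% early, over 60% late), the transition state is central; the per cent of the stretch says where it lies on the way, which is another measure. The path has a single stage.

Then the bonds to look at are H8-C8 and O4-H4, the two that break, with H8-C9 and H4-N5 beside them. At 95% of the stretch of the path in which the bonds change, the electronic energy at B3LYP-D3(BJ)/def2-SVP in the gas phase is 9.4 kcal/mol above the complex of the two partners, with H8-C9 at 1.12 Å (bond order 0.86), H4-N5 at 1.02 Å (0.83), H8-C8 at 1.85 Å (0.07), O4-H4 at 1.72 Å (0.07). The point at 95% of that stretch is not the path's end: its energy stands 14.7 kcal/mol above the minimum at the product end of the path. For the step as drawn, the calculation gives a reaction energy of -5.3 kcal/mol at B3LYP-D3(BJ)/def2-SVP in the gas phase, in electronic energy, between the minima at the two ends of the path.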